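At the reactant end of this path I have two molecules in one complex, ethanol and a ketone. With the reacting atoms labelled, the step is `C[CH2:6][OH:8].C[C:7](CC(F)(F)F)=[O:9]>>C[CH:6]=[O:8].C[C@H:7](CC(F)(F)F)[OH:9]`.

As drawn, from left to right, this step is an uncatalysed transfer of two hydrogens from an alcohol to a carbonyl group.

Take the alcohol first. C6 carries O8 and H6, and O8 carries H8. C6 also carries a methyl group and one hydrogen that has no label. Now the ketone. C7 is double-bonded to O9 and carries a methyl group and a methylene group, and that methylene group bears the trifluoromethyl group.

Reading across the arrow, H6 leaves C6 and ends on C7, and H8 leaves O8 and ends on O9. Two bonds break, H6-C6 and O8-H8, and two form, H6-C7 and H8-O9. Six named atoms take part, four from the alcohol and two from the ketone. C6-O8 rises to a double bond, which gives the aldehyde `CC=O`. C7-O9 drops to a single bond, which gives the alcohol `C[C@@H:7]([OH:9])CC(F)(F)F`. In that new alcohol C7 carries four different groups, and the drawing fixes one configuration there. The methyl groups and the trifluoromethyl group come through as drawn on both sides.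

As a synthetic chemist I want three things from this calculation: where the two hydrogens stand along the path, where the top of the path lies, and what the top costs.

Unless something else is named, an energy here is an electronic energy at B3LYP-D3(BJ)/def2-SVP in the gas phase and a barrier is counted from the complex of the two partners. The charges are IAO charges and the bond orders are of Wiberg's kind, in the IAO basis.

Where do H6 and H8 stand between the atoms they leave and the atoms they reach? The point at 3% of the stretch of the path in which the bonds change has an electronic energy at B3LYP-D3(BJ)/def2-SVP in the gas phase of 13.9 kcal/mol above the complex of the two partners, with 1.88 Å for H6-C7 (bond order 0.05), 1.63 Å for H8-O9 (0.11), 1.10 Å for H6-C6 (0.88), 0.98 Å for O8-H8 (0.76).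

Where does the transition state lie? The transition state lies at 47% of the stretch of the path in which the bonds change.

How far have the four bonds changed there? At the transition state the four forming and breaking bonds stand, on average, at 50% of their change in bond order; under 40% counts as early and over 60% as late, so it is central; the per cent of the stretch measures something else, the place on the way. Along the path the bonds change in one stage.

How high is that transition state? The calculation finds a 32.4 kcal/mol barrier above the complex of the two partners, in electronic energy at B3LYP-D3(BJ)/def2-SVP in the gas phase. Beside it stands a 36.4 kcal/mol barrier above the complex of the two partners, in electronic energy at ωB97M-V/def2-TZVP//B3LYP-D3(BJ)/def2-SVP in the gas phase.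

Where do H6 and H8 stand on the product side of the transition state? The point at 76% of the stretch of the path in which the bonds change has an electronic energy at B3LYP-D3(BJ)/def2-SVP in the gas phase of 19.3 kcal/mol above the complex of the two partners, with 1.11 Å for H6-C7 (bond order 0.81), 0.99 Å for H8-O9 (0.73), 1.67 Å for H6-C6 (0.11), 1.54 Å for O8-H8 (0.14).

At 76% of that stretch the path is not yet at its end: the energy there lies 17.1 kcal/mol above the minimum at the product end of the path. For the whole step the calculation gives a 2.2 kcal/mol reaction energy between the minima at the two ends of the path, in electronic energy at B3LYP-D3(BJ)/def2-SVP in the gas phase.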